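What is the barrier of `c1cc([C:5]2=[CH:4][CH2:1]O[CH2:6]2)ccn1>>c1cc(-[c:5]2[cH:4][cH:1]o[cH:6]2)ccn1.[H][H]`, and how does the number change with the kind of energy and the starting point of the count?

The five-membered ring of `[CH:4]1=[C:5](c2ccncc2)[CH2:6]O[CH2:1]1` holds one oxygen atom. Its neighbours in the ring are C1 and C6, both saturated carbons. H1 sits on C1 and H6 on C6. C6 is bonded to C5, which carries the pyridyl group. C5 is double-bonded to C4, and C4 is bonded to C1. The bonds H6-C6 and C1-H1 break and H6-H1 forms. The products are `c1cc(-c2ccoc2)ccn1` and dihydrogen.

As drawn, from left to right, this step is a loss of dihydrogen from a five-membered ring (a 1,4-elimination across the ring).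

The forecaster reasoned that H1 and H6 would leave in one concerted event. It thought that both bonds to carbon would have to stretch as the two hydrogens approach one another across the ring. The forecaster argued that the stabilisation of the new ring would arrive late along the path. It expected that stabilisation to ease the barrier only slightly. The forecaster judged the overall exchange of bonds to be costly. It reasoned that the ring stabilisation would be modest, and that the step would be uphill on electronic energies. It expected the pyridyl group to nudge the reaction energy slightly downward.

Barriers are counted from the reactant at its lowest located minimum; unless something else is named they are given in electronic energy, in the gas phase, at ωB97M-V/def2-TZVP//B3LYP-D3(BJ)/def2-SVP. On this footing the calculation finds a 53.9 kcal/mol barrier in electronic energy above the reactant at its lowest located minimum at ωB97M-V/def2-TZVP//B3LYP-D3(BJ)/def2-SVP in the gas phase. The blind forecast of 52.0 kcal/mol for the barrier in electronic energy above the reactant at its lowest located minimum at ωB97M-V/def2-TZVP//B3LYP-D3(BJ)/def2-SVP in the gas phase was 1.9 kcal/mol too low, which counts as a hit.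

Now the kind of energy. Zero-point energy is the vibrational energy that a molecule keeps even at absolute zero. Adding it brings a 49.4 kcal/mol barrier in electronic energy with zero-point energy above the reactant at its lowest located minimum at ωB97M-V/def2-TZVP//B3LYP-D3(BJ)/def2-SVP in the gas phase. Going from electronic energy to electronic energy with zero-point energy at B3LYP-D3(BJ)/def2-SVP in the gas phase lowers the barrier, counted from the reactant at its lowest located minimum, by 4.5 kcal/mol. The next kind of energy gives a 48.9 kcal/mol barrier in enthalpy above the reactant at its lowest located minimum at ωB97M-V/def2-TZVP//B3LYP-D3(BJ)/def2-SVP in the gas phase. Thereafter comes a 50.1 kcal/mol barrier in free energy (harmonic, 1 atm) above the reactant at its lowest located minimum at ωB97M-V/def2-TZVP//B3LYP-D3(BJ)/def2-SVP in the gas phase. Going from electronic energy to free energy (harmonic, 1 atm) at B3LYP-D3(BJ)/def2-SVP in the gas phase lowers the barrier, counted from the reactant at its lowest located minimum, by 3.7 kcal/mol. With the low modes treated after Grimme, the saddle point stands at a 49.9 kcal/mol barrier in free energy (low modes after Grimme, 1 atm) above the reactant at its lowest located minimum at ωB97M-V/def2-TZVP//B3LYP-D3(BJ)/def2-SVP in the gas phase. The other standard state gives a 50.1 kcal/mol barrier in free energy (harmonic, 1 M) above the reactant at its lowest located minimum at ωB97M-V/def2-TZVP//B3LYP-D3(BJ)/def2-SVP in the gas phase, and beside it a 49.9 kcal/mol barrier in free energy (low modes after Grimme, 1 M) above the reactant at its lowest located minimum at ωB97M-V/def2-TZVP//B3LYP-D3(BJ)/def2-SVP in the gas phase.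

As for the starting point, a count from the near end of the path yields a 53.9 kcal/mol barrier in electronic energy above the minimum at the reactant end of the path at ωB97M-V/def2-TZVP//B3LYP-D3(BJ)/def2-SVP in the gas phase.

The balance between the two sides of the step comes out as a 14.5 kcal/mol reaction energy in electronic energy between the separate, relaxed molecules of the two sides at ωB97M-V/def2-TZVP//B3LYP-D3(BJ)/def2-SVP in the gas phase. The blind forecast of 16.0 kcal/mol for the reaction energy in electronic energy between the separate, relaxed molecules of the two sides at ωB97M-V/def2-TZVP//B3LYP-D3(BJ)/def2-SVP in the gas phase was 1.5 kcal/mol too high, which counts as a hit.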